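`Fc1ccccc1-c1cc[n:7]cc1.[CH2:9]1[O:6][O:1]1`

Look at the pyridine partner as a bench chemist does. The ring nitrogen, N7, carries no hydrogen and no substituent, and each ring carbon next to it carries only a hydrogen. The one group on this six-membered ring is a fluorophenyl group on the carbon opposite N7, and its fluorine stands on the phenyl carbon next to the link between the two rings. The oxidant is a ring of three atoms: a methylene carbon, C9, and two oxygens, O6 and O1, bonded to each other and each bonded to C9. Written out, the step is `Fc1ccccc1-c1cc[n:7]cc1.[CH2:9]1[O:6][O:1]1>>Fc1ccccc1-c1cc[n+:7]([O-:6])cc1.[CH2:9]=[O:1]`.

The step drawn here, read from left to right, is an oxidation of a pyridine at nitrogen to its N-oxide by a dioxirane.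

Reading the two sides, N7-O6 forms, O6-O1 breaks and O6-C9 breaks, so O6 ends up on nitrogen alone, with a formal minus charge beside the formal plus on N7. O1-C9 rises to a double bond, and the leftover piece is formaldehyde. The saddle point and the minima on both sides were optimised at B3LYP-D3(BJ)/def2-SVP, and every other level here is a single point on those structures.

Two things matter to me before planning around a number. How high is the barrier to this change? And how far apart do the levels put that barrier and the energy of the whole reaction, using the same set of structures?

Unless the sentence names something else, read every energy as electronic energy at B3LYP-D3(BJ)/def2-SVP in the gas phase and every barrier as measured from the separated molecules.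

The step faces a barrier of 9.7 kcal/mol at B3LYP-D3(BJ)/def2-SVP in the gas phase, in electronic energy, above the separated molecules. The first single point on those structures gives a barrier of 12.8 kcal/mol at B3LYP/def2-SVP//B3LYP-D3(BJ)/def2-SVP in the gas phase, in electronic energy, above the separated molecules. The next one, with another basis set, comes to a barrier of 9.7 kcal/mol at B3LYP-D3(BJ)/6-31G(d)//B3LYP-D3(BJ)/def2-SVP in the gas phase, in electronic energy, above the separated molecules. A different functional then gives a barrier of 13.5 kcal/mol at PBE0-D3(BJ)/def2-SVP//B3LYP-D3(BJ)/def2-SVP in the gas phase, in electronic energy, above the separated molecules. A further basis set on that functional gives a barrier of 14.1 kcal/mol at PBE0-D3(BJ)/def2-TZVP//B3LYP-D3(BJ)/def2-SVP in the gas phase, in electronic energy, above the separated molecules. The final level in the series gives a barrier of 23.8 kcal/mol at M06-2X/def2-TZVP//B3LYP-D3(BJ)/def2-SVP in the gas phase, in electronic energy, above the separated molecules.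

Now the far end of the path, the two products set against the two starting molecules. The structures' own level gives a -35.1 kcal/mol reaction energy at B3LYP-D3(BJ)/def2-SVP in the gas phase, in electronic energy, between the separate, relaxed molecules of the two sides. The first single point gives a -34.4 kcal/mol reaction energy at B3LYP/def2-SVP//B3LYP-D3(BJ)/def2-SVP in the gas phase, in electronic energy, between the separate, relaxed molecules of the two sides. The next one gives a -30.8 kcal/mol reaction energy at B3LYP-D3(BJ)/6-31G(d)//B3LYP-D3(BJ)/def2-SVP in the gas phase, in electronic energy, between the separate, relaxed molecules of the two sides. Then comes a -33.7 kcal/mol reaction energy at PBE0-D3(BJ)/def2-SVP//B3LYP-D3(BJ)/def2-SVP in the gas phase, in electronic energy, between the separate, relaxed molecules of the two sides. The following level gives a -31.1 kcal/mol reaction energy at PBE0-D3(BJ)/def2-TZVP//B3LYP-D3(BJ)/def2-SVP in the gas phase, in electronic energy, between the separate, relaxed molecules of the two sides. The series closes with a -27.2 kcal/mol reaction energy at M06-2X/def2-TZVP//B3LYP-D3(BJ)/def2-SVP in the gas phase, in electronic energy, between the separate, relaxed molecules of the two sides.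

Back to the barrier, taking each level in turn against the level of the structures. To start, with B3LYP-D3(BJ)/def2-SVP as the reference, B3LYP/def2-SVP//B3LYP-D3(BJ)/def2-SVP gives a barrier, counted from the separated molecules, that is 3.1 kcal/mol higher, in electronic energy in the gas phase. For the next level in the series, from B3LYP-D3(BJ)/def2-SVP to B3LYP-D3(BJ)/6-31G(d)//B3LYP-D3(BJ)/def2-SVP the barrier, counted from the separated molecules, moves by 0.0 kcal/mol: the two values count as about the same; both barriers are in electronic energy in the gas phase. Then, with B3LYP-D3(BJ)/def2-SVP as the reference, PBE0-D3(BJ)/def2-SVP//B3LYP-D3(BJ)/def2-SVP gives a barrier, counted from the separated molecules, that is 3.8 kcal/mol higher, in electronic energy in the gas phase. Next in line, with B3LYP-D3(BJ)/def2-SVP as the reference, PBE0-D3(BJ)/def2-TZVP//B3LYP-D3(BJ)/def2-SVP gives a barrier, counted from the separated molecules, that is 4.4 kcal/mol higher, in electronic energy in the gas phase. And to close the series, with B3LYP-D3(BJ)/def2-SVP as the reference, M06-2X/def2-TZVP//B3LYP-D3(BJ)/def2-SVP gives a barrier, counted from the separated molecules, that is 14.1 kcal/mol higher, in electronic energy in the gas phase. Outside that comparison, ωB97M-V/def2-TZVP, which benchmarks usually find more accurate, gives this step a barrier of 20.4 kcal/mol and a reaction energy of -27.4 kcal/mol on the same geometries.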